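`C=[N:7][C:9](N)(O)[CH2:2][OH:8]`

Four bonds are at stake. C2-N7 forms and C9-O8 forms; C2-O8 breaks and C9-N7 breaks. The reactant is `C=[N:7][C:9](N)(O)[CH2:2][OH:8]` and the product is `C=[N:7][CH2:2][C:9](N)(O)[OH:8]`.

What do the drawn structures say about this exchange? C9 carries an amino group, a hydroxyl group, the imine nitrogen N7 and the methylene carbon C2. C2 in turn carries the hydroxyl oxygen O8. In the product the two neighbours have traded their substituents: N7 now stands on C2 and O8 now stands on C9, while the link between C2 and C9 remains. The reacting atoms C2, N7, C9 and O8 form a ring of four atoms at the transition state.

Three questions are open. In which order do the bonds change? Where on the path does the transition state lie? How high is the barrier?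

Some conventions come in ahead of any figure. For the bonds, bond orders are Wiberg bond orders in the IAO basis. For the energies, the level is B3LYP-D3(BJ)/def2-SVP in the gas phase and the energies are given in electronic energy, unless something else is named; a barrier is counted from the minimum at the reactant end of the path.

Where do the four atoms stand in the opening part of the path? The thing to look at is the pair of bonds that must go, set against the two contacts that must close: at 25% of the stretch of the path in which the bonds change the electronic energy at B3LYP-D3(BJ)/def2-SVP in the gas phase is 46.3 kcal/mol above the minimum at the reactant end of the path, with C2-N7 at 2.50 Å (bond order 0.02), C9-O8 at 2.35 Å (0.04), C2-O8 at 1.41 Å (0.96), C9-N7 at 2.13 Å (0.53).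

Which bond moves when? On the nitrogen side, along the path C9-N7 changes before C2-N7. At the carbon that nitrogen leaves, along the path C9-O8 lags behind C9-N7. Among the two bonds that are given up, along the path C9-N7 changes before C2-O8. Is there a pause anywhere in this sequence? In the calculation, along the path the bonds change in one stage.

Where is the top of the path? According to the calculation, the transition state lies at 57% of the stretch of the path in which the bonds change. As for its character, judged by how far the bond changes have come, the transition state is central.

What remains to be done close to the product end? The contact to watch now is the one between O8 and C9, beside the new link of N7 to the methylene carbon: at 98% of the stretch of the path in which the bonds change the electronic energy at B3LYP-D3(BJ)/def2-SVP in the gas phase is 20.0 kcal/mol above the minimum at the reactant end of the path, with C2-N7 at 1.45 Å (bond order 1.00), C9-O8 at 1.68 Å (0.76), C2-O8 at 2.30 Å (0.03), C9-N7 at 2.46 Å (0.00).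

How high is the top? The path's own saddle point stands for an 83.9 kcal/mol barrier in electronic energy above the minimum at the reactant end of the path at B3LYP-D3(BJ)/def2-SVP in the gas phase. A single-point energy on the same geometries gives an 87.5 kcal/mol barrier in electronic energy above the minimum at the reactant end of the path at ωB97M-V/def2-TZVP//B3LYP-D3(BJ)/def2-SVP in the gas phase.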